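I start with the drawing: `O=[N+]([O-])c1ccc([N:9]=[N+:7]=[N-:5])cc1.C[C:4]#[CH:3]>>C[c:4]1[n:9](-c2ccc([N+](=O)[O-])cc2)[n:7][n:5][cH:3]1`. N9 carries the aryl ring, and that ring has its nitro group in the para position. N7 sits in the middle of the azide, and N5 sits at its end. On the alkyne, C4 carries the methyl group and C3 carries a hydrogen. I pair N9 with C4 and N5 with C3. Two new bonds must form, N9-C4 and N5-C3, and a five-membered ring closes, so the methyl group ends up on the ring carbon beside the nitrogen that bears the aryl ring.

The step drawn here, read from left to right, is a 1,3-dipolar cycloaddition of an azide to an alkyne.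

Now I fix the structures. The saddle point and the minima on both sides were optimised at B3LYP-D3(BJ)/def2-SVP, and I keep those geometries throughout. Every other level is a single point on them. I have three questions. How high is the barrier at the geometry's own level? What does each other level give for this saddle point? How far does each one stand from the geometry's own level?

Unless something else is named, an energy here is an electronic energy at B3LYP-D3(BJ)/def2-SVP in the gas phase and a barrier is counted from the separated molecules.

My starting figure is a 13.5 kcal/mol barrier at B3LYP-D3(BJ)/def2-SVP in the gas phase, in electronic energy, above the separated molecules. Now I go through the single points, one level at a time. The first brings a 16.9 kcal/mol barrier at B3LYP/6-31G(d)//B3LYP-D3(BJ)/def2-SVP in the gas phase, in electronic energy, above the separated molecules. The second brings a 19.0 kcal/mol barrier at B3LYP/def2-SVP//B3LYP-D3(BJ)/def2-SVP in the gas phase, in electronic energy, above the separated molecules. The third comes to a 16.8 kcal/mol barrier at B3LYP-D3(BJ)/def2-TZVP//B3LYP-D3(BJ)/def2-SVP in the gas phase, in electronic energy, above the separated molecules. Two functionals remain. One yields a 16.2 kcal/mol barrier at PBE0-D3(BJ)/def2-TZVP//B3LYP-D3(BJ)/def2-SVP in the gas phase, in electronic energy, above the separated molecules. The other yields a 21.4 kcal/mol barrier at ωB97X-D/def2-TZVP//B3LYP-D3(BJ)/def2-SVP in the gas phase, in electronic energy, above the separated molecules.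

Now I turn to the two ends of the step. What separates the azide and alkyne from the closed ring? My starting figure here is a -68.4 kcal/mol reaction energy at B3LYP-D3(BJ)/def2-SVP in the gas phase, in electronic energy, between the separate, relaxed molecules of the two sides. I take the levels in the same order. The first gives a -64.6 kcal/mol reaction energy at B3LYP/6-31G(d)//B3LYP-D3(BJ)/def2-SVP in the gas phase, in electronic energy, between the separate, relaxed molecules of the two sides. The second gives a -62.1 kcal/mol reaction energy at B3LYP/def2-SVP//B3LYP-D3(BJ)/def2-SVP in the gas phase, in electronic energy, between the separate, relaxed molecules of the two sides. The third comes to a -61.3 kcal/mol reaction energy at B3LYP-D3(BJ)/def2-TZVP//B3LYP-D3(BJ)/def2-SVP in the gas phase, in electronic energy, between the separate, relaxed molecules of the two sides. Then I have a -71.8 kcal/mol reaction energy at PBE0-D3(BJ)/def2-TZVP//B3LYP-D3(BJ)/def2-SVP in the gas phase, in electronic energy, between the separate, relaxed molecules of the two sides. I finish this list with a -68.2 kcal/mol reaction energy at ωB97X-D/def2-TZVP//B3LYP-D3(BJ)/def2-SVP in the gas phase, in electronic energy, between the separate, relaxed molecules of the two sides.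

Back to the barrier, and to my third question. I measure each shift from the geometry's own level. From B3LYP-D3(BJ)/def2-SVP to B3LYP/6-31G(d)//B3LYP-D3(BJ)/def2-SVP the barrier, counted from the separated molecules, rises by 3.4 kcal/mol; both barriers are in electronic energy in the gas phase. And the dispersion term on its own? At B3LYP-D3(BJ)/def2-SVP, in electronic energy, the D3(BJ) dispersion term lowers the barrier, counted from the separated molecules, by 5.5 kcal/mol. I turn to the basis set. From B3LYP-D3(BJ)/def2-SVP to B3LYP-D3(BJ)/def2-TZVP//B3LYP-D3(BJ)/def2-SVP the barrier, counted from the separated molecules, rises by 3.3 kcal/mol; both barriers are in electronic energy in the gas phase. Two shifts are left. From B3LYP-D3(BJ)/def2-SVP to PBE0-D3(BJ)/def2-TZVP//B3LYP-D3(BJ)/def2-SVP the barrier, counted from the separated molecules, rises by 2.7 kcal/mol; both barriers are in electronic energy in the gas phase. I take the remaining one now. From B3LYP-D3(BJ)/def2-SVP to ωB97X-D/def2-TZVP//B3LYP-D3(BJ)/def2-SVP the barrier, counted from the separated molecules, rises by 7.9 kcal/mol; both barriers are in electronic energy in the gas phase.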